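Which bonds change when this ring gives up its sulfur, and what does each carbon bear once the sulfur has gone?

Start with the groups on and beside the atoms that react, as the step is drawn: `C[Si](C)(C)O[C:4]1=[CH:9][CH2:5][S:6](=O)(=O)[C@@H:3]1C>>C[Si](C)(C)O/[C:4](=[CH:3]\C)[CH:9]=[CH2:5].O=[S:6]=O`. The step drawn here, read from left to right, is a cheletropic loss of sulfur dioxide from a 3-sulfolene to a diene.

Let us take the reactant atom by atom. It is a five-membered ring of four carbons and one sulfur. S6 is a sulfone sulfur: it carries two doubly bonded oxygens, and its two ring neighbours are C3 and C5. C3 is a stereocentre and bears a methyl group and one hydrogen, beside its bonds to S6 and C4. C5 is a methylene group with two hydrogens, bonded to S6 and C9. The remaining side of the ring is C4 and C9, joined by the one carbon-carbon double bond of the ring. C4 bears a trimethylsilyloxy group, attached through its oxygen, and C9 bears one hydrogen. The reactant is therefore a silyl enol ether as well as a sulfone, and its two substituents stand on the neighbouring ring carbons C3 and C4.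

Now for the changes. Two bonds break, both at sulfur: C3-S6 and C5-S6. S6 ends up with its two oxygens as sulfur dioxide. The four carbons stay linked in the same sequence, C3, C4, C9, C5. Along that chain, C3-C4 rises to a double bond, C9-C5 rises to a double bond, and C4-C9 drops to a single bond. In the open-chain diene, C3 bears its methyl group and hydrogen and is a stereocentre no longer, C4 bears the trimethylsilyloxy group, and C5 is a methylene end.

B3LYP-D3(BJ)/def2-SVP, gas phase, for energies, geometries and harmonic frequencies alike; in this class one molecule passes through the saddle point, and both barriers count from the reactant at its lowest located minimum. Vibrations keep half a quantum each even at absolute zero: the zero-point energy; its change on the way to the saddle point goes into the barrier. The barrier goes from 16.0 kcal/mol in electronic energy to 14.5 kcal/mol with zero-point energy: by -1.5 kcal/mol. Four in five of 488 counted reactions of the class show a correction from -2.2 kcal/mol to -1.7 kcal/mol, median -2.0 kcal/mol. For a further reaction of the class: its electronic barrier less 2.0 kcal/mol, margin 0.3 kcal/mol: enough in at least four of five counted reactions. What the median correction gives here, 14.0 kcal/mol, misses the computed 14.5 kcal/mol by 0.5 kcal/mol: outside the margin. This step's electronic barrier is better taken from ωB97M-V/def2-TZVP, which on the same geometries gives 30.2 kcal/mol.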